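I begin with what the forecaster could see. It had the two drawn structures, the list of bonds that change, the method and the medium. It had no number from any calculation. I put myself in the same seat and read the drawing.

The reactant is `NC(=O)[C:5]1([CH:6]=O)[CH2:1][CH2:9]1`. A three-membered ring of C5, C1 and C9. C5 carries two groups outside the ring, an amide group and a formyl group whose carbon is C6. The product is `NC(=O)[C:5]([CH2:1][CH:6]=O)=[CH2:9]`. There the ring is gone. I go bond by bond. C1-C9 breaks. C5-C6 breaks. C1-C6 forms. C5-C9 rises to a double bond. So the formyl carbon sits on C5 in the reactant and on C1 in the product, and C9 is a terminal methylene of an alkene in the product. The reacting atoms C1, C6, C5 and C9 make a ring of four at the saddle point.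

Now the forecast. The forecaster reasoned that the formyl group would bridge C5 and C1 while it shifts. It thought that the carbon-oxygen pi system could spread over both carbons, so that C6 would not have to be a bare high-energy centre. The forecaster pictured C6 between the two ring carbons, and it expected C1-C6 and C5-C6 to be about equal there and both stretched beyond ordinary single bonds. The forecaster argued that opening the ring and gaining the new alkene should help. It also reasoned that two sigma bonds would have to give before the new pi bond pays back, so it expected a real cost and fixed its barrier on that balance. The forecaster judged the bridged arrangement symmetric in character, so it expected a central transition state.

Next, the geometry. I commit to lengths before anything else. The calculation gives C1-C6 at 1.59 Å and C1-C9 at 2.09 Å and C5-C6 at 1.61 Å at the transition state. I set the ring bond against the new bond: C1-C9 at the transition state, 2.09 Å, is longer than C1-C6, 1.59 Å.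

I want bond orders too, and a definition comes with them: by bond order is meant the Wiberg bond order in the IAO basis, by charge the IAO charge, at B3LYP-D3(BJ)/def2-SVP on the data set's geometries. On the formyl carbon's two bonds, the calculation gives C1-C6 with a bond order of 0.79 at the transition state and C5-C6 with a bond order of 0.72. On the two bonds at C9 it gives C1-C9 with a bond order of 0.45 and C5-C9 with a bond order of 1.37. On how far each has come: C1-C6 has made 80% of its change in bond order, C1-C9 has made 57% of its change in bond order, and C5-C6 has made 29% of its change in bond order. Over all three, on average the three forming and breaking bonds stand at 55% of their change in bond order. The calculation also gives a synchronicity of 0.77 at the transition state.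

Now the energies. I state the convention once: what follows is electronic energy at B3LYP-D3/TZVP in the gas phase wherever nothing else is named, with each barrier counted from the reactant as the data set optimised it on its own. The RGD1 data set reports no path followed from this saddle point at a DFT level; it assigned the saddle point to this reaction with a trained classifier; the energies, at B3LYP-D3/TZVP, are the set's own, and the bond orders and charges are ours, at B3LYP-D3(BJ)/def2-SVP on the set's geometries. For the forward step the calculation gives a 79.4 kcal/mol barrier in electronic energy at B3LYP-D3/TZVP in the gas phase (above the reactant as the data set optimised it on its own). Between the two sides it gives a reaction energy in electronic energy at B3LYP-D3/TZVP in the gas phase (between the molecules of the two sides, each as the data set optimised it on its own) that comes to -0.7 kcal/mol. For the way back it gives a reverse barrier of 80.0 kcal/mol in electronic energy at B3LYP-D3/TZVP in the gas phase (above the product as the data set optimised it on its own).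

I go through the verdicts one at a time. On the new bond to the formyl carbon: the blind forecast of 1.97 Å for C1-C6 at the transition state is 0.38 Å longer than the calculated value. On the bond that the formyl carbon gives up: the forecast of 1.90 Å for C5-C6 is 0.29 Å longer than the calculated value. On the place of the saddle point: the blind forecast that the transition state would be central holds: this is a central transition state. On the height: the blind forecast of 42.0 kcal/mol for the barrier in electronic energy at B3LYP-D3/TZVP in the gas phase (above the reactant as the data set optimised it on its own) lies 37.4 kcal/mol under the calculated value.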